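`CC[C@@:7]1(c2cc(F)cc(F)c2)[CH2:3][C:2](=O)[O:5]1>>CC[C:7](c1cc(F)cc(F)c1)=[O:5].O=[C:2]=[CH2:3]`

`CC[C@:7]1(C=O)[CH2:3][C:2](=O)[O:5]1>>CC[C:7](C=O)=[O:5].O=[C:2]=[CH2:3]`

The two reactions drawn here belong to one class: read from left to right, each is a [2+2] cycloreversion of a beta-lactone to a ketene and a carbonyl compound.

Both reactions share one reacting core, a four-membered ring of C7, C3, C2 and O5. In this ring C7 is bonded to C3 and to O5, and C2 is bonded to C3 and to O5. C3 is a methylene carbon, and C2 also carries an exocyclic carbonyl oxygen, so the ring is a cyclic ester. C7 is a quaternary carbon, and an ethyl group stands on it in both molecules. In both reactions the bonds C3-C7 and O5-C2 break, and the ring opens into two molecules. C3-C2 rises to a double bond, and C7-O5 rises to a double bond.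

The remaining substituent on C7 is the one group that differs. In the 3,5-difluorophenyl member it is a benzene ring bound through one ring carbon, with a fluorine atom on each of the two meta positions. In the formyl member it is an aldehyde group bound through its carbonyl carbon. In each member this group stands directly on C7, an atom that loses its bond to C3, and it stays on C7 in the product.

One product is common to both reactions: ketene, built from C2, C3 and the exocyclic oxygen. The other product holds C7 and O5 as a ketone carbonyl group. The 3,5-difluorophenyl member gives an aryl ethyl ketone, and the formyl member gives a dicarbonyl compound with the ketone carbonyl group at C7 next to the aldehyde group.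

Both kinds of energy rest on the geometries computed at B3LYP-D3(BJ)/def2-SVP, and the harmonic frequencies are computed there too; which barrier is the lower is said only for gaps over 1.0 kcal/mol; either member's barrier starts from the reactant at its lowest located minimum; all barriers here come from one level, B3LYP-D3(BJ)/def2-SVP, in the gas phase; for the free energies every molecule counts as an ideal gas at 1 atm and 298.15 K. The barriers in electronic energy are 49.1 kcal/mol for the 3,5-difluorophenyl member and 52.1 kcal/mol for the formyl member; the 3,5-difluorophenyl member's is the lower by 3.0 kcal/mol. For the 3,5-difluorophenyl member the barrier in free energy is 46.0 kcal/mol, for the formyl member it is 48.9 kcal/mol, a gap of 2.9 kcal/mol with the 3,5-difluorophenyl member as the lower. The change from electronic energy to free energy moves the 3,5-difluorophenyl member's barrier by -3.1 kcal/mol and the formyl member's by -3.2 kcal/mol: the gap (the formyl member's barrier less the 3,5-difluorophenyl member's) goes from +3.0 kcal/mol to +2.9 kcal/mol and so moves by 0.1 kcal/mol. Taking the counted pairs of the class together, 170 pairs of 138 reactions, the sizes of the moves have these medians: 3.4 kcal/mol for a barrier, 0.5 kcal/mol for a gap; for eight of ten gaps the move is 0.8 kcal/mol or less; 129 of the pairs have a gap that is called in electronic energy: in free energy the order is kept in 115 of these, turned round in none and too close to call in 14; this pair is among those counted. Where a further pair of the class comes in, the gap in free energy is usually found within 0.8 kcal/mol of the gap in electronic energy; the barriers themselves move at least twice as far: 3.4 kcal/mol in the median against 0.5 kcal/mol; what is counted is what the change of the kind of energy does to a pair's gap, not the error of the harmonic treatment. For this pair the gap's move is 0.1 kcal/mol: within the 0.8 kcal/mol that covers eight cases of ten; the 3,5-difluorophenyl member has the lower barrier in electronic energy and in free energy alike: the order holds.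

How often such an estimate holds was counted on some computed cases of the class; for further cases it may hold less often.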